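We start with what is on the board before anything changes: `C=C(C)[S:2]C.C[C:6](=[O:7])[O:3][OH:4]>>C=C(C)[S@:2](C)=[O:4].C[C:6]([OH:7])=[O:3]`. On the left we have a vinyl sulfide, its sulfur carrying a methyl group and an isopropenyl group, and beside it a peracid whose acetyl group holds a hydroperoxy end. Going to the sulfoxide and acetic acid, S2-O4 forms, H4-O7 forms, O4-H4 breaks and O4-O3 breaks. In the calculation each end of the path is one complex in which the molecules lie side by side.

In the order reactant end of the path, transition state, product end, the bonds that change have these Wiberg orders (IAO basis, at B3LYP-D3(BJ)/def2-SVP): S2-O4 0.03, 0.45, 1.11; H4-O7 0.05, 0.14, 0.68; O4-H4 0.75, 0.72, 0.18; O4-O3 0.97, 0.49, 0.01; O3-C6 1.09, 1.32, 1.70; C6-O7 1.76, 1.59, 1.19.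

O4-O3 is the peroxide link between the acyl oxygen and the hydroxyl oxygen, and O4-H4 is the hydroxyl bond at the tip of the peracid; among the bonds that form or break the one furthest along at the transition state is O4-O3, which breaks, at 50% of its change in bond order; the one least far along is O4-H4, which breaks, at 6%.

The IAO charges on the named atoms, at B3LYP-D3(BJ)/def2-SVP, in e, again at the reactant end of the path, the transition state and the product end: S2 0.14, 0.46, 1.06; O4 -0.34, -0.47, -0.85; H4 0.34, 0.34, 0.34; O3 -0.16, -0.36, -0.51; C6 0.51, 0.52, 0.53; O7 -0.44, -0.51, -0.48.

S2 is the sulfide sulfur, sitting between its methyl group and the alkene carbon, and among the named atoms S2 has become more positive by 0.32 e on the way to the transition state, more than any other. O3 is the oxygen that joins the carbonyl carbon C6 to the peroxide oxygen, and among the named atoms O3 has become more negative by 0.20 e on the way to the transition state, more than any other. The larger part of the shift in charge on the named atoms takes place after the transition state. Reactant end of the path, transition state, product end: in that order, the sum of the Wiberg orders of the changing bonds that end at one atom: O3 (O4-O3 and O3-C6): 2.06, 1.81, 1.71, the transition state's neither the lowest nor the highest of the three by as much as 0.10.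

For the oxygen transfer from the peracid to the sulfur we come out with a barrier of 15.4 kcal/mol in electronic energy above the separated molecules at ωB97M-V/def2-TZVP//B3LYP-D3(BJ)/def2-SVP in the gas phase.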